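One swap separates the two aldehydes: `O=CCc1ccoc1` carries a 3-furyl group on its methylene carbon, and `CC(C)(C)OCC=O` carries a tert-butoxy group there. In the 3-furyl aldehyde the methylene is bonded to a ring carbon of a five-membered ring that holds one oxygen. In the tert-butoxy aldehyde it is bonded to an oxygen, and that oxygen carries a carbon with three methyl groups. The partner is methanol, `CO`, in both reactions.

Drawn with labels, the 3-furyl member is `[CH3:9][OH:6].c1cc(C[CH:3]=[O:4])co1>>[CH2:9]=[O:6].c1cc(C[CH2:3][OH:4])co1` and the tert-butoxy member is `[CH3:9][OH:6].CC(C)(C)OC[CH:3]=[O:4]>>[CH2:9]=[O:6].CC(C)(C)OC[CH2:3][OH:4]`. Two hydrogens change places: H9 moves from C9 to C3, and H6 moves from O6 to O4. That gives two forming bonds, H9-C3 and H6-O4, and two breaking bonds, H9-C9 and O6-H6, all in the same step. C3-O4 drops to a single bond and C9-O6 rises to a double bond, which leaves formaldehyde, `C=O`, and the alcohol, `OCCc1ccoc1` or `CC(C)(C)OCCO`.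

Where is the swap relative to all this? The varied group is on neither C3 nor O4. It stands on the methylene, and the methylene is bonded to C3. So the varied group sits further off: one carbon stands between it and the reacting atoms.

Does a change out there reach the barrier, and in which direction? For the energies, here the level is ωB97M-V/def2-TZVP//B3LYP-D3(BJ)/def2-SVP in the gas phase, energies are told in electronic energy and a barrier is measured from the separated molecules, save where something else is named. Between the two structures, going from the 3-furyl member to the tert-butoxy member lowers the barrier in electronic energy above the separated molecules at ωB97M-V/def2-TZVP//B3LYP-D3(BJ)/def2-SVP in the gas phase by 1.8 kcal/mol, from 30.3 kcal/mol to 28.5 kcal/mol.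

Now the saddle points, and for these the charges are IAO charges and the bond orders are of Wiberg's kind, in the IAO basis, at B3LYP-D3(BJ)/def2-SVP. How far has H9-C3 come, the bond nearest the swap? How does it stand against H6-O4 at the oxygen, and against H9-C9 and O6-H6 on the methanol side? Starting with the furan structure, at the transition state of the 3-furyl member, H9-C3, H6-O4, H9-C9 and O6-H6 are about equally far along. Over to the ether structure: at the transition state of the tert-butoxy member, H9-C3, H6-O4, H9-C9 and O6-H6 are about equally far along. And for the place on the path, the transition state is central in both members.

Charges and synchronicity come next, member beside member: the two members are about the same in the mean share of their change in bond order that the four forming and breaking bonds have made, the charge on H9, the charge on C9, the charge on O6, the charge on H6, the charge on C3, the charge on O4 and the synchronicity, all at the transition state.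

Where does each step end? The reaction energy in electronic energy between the separate, relaxed molecules of the two sides at ωB97M-V/def2-TZVP//B3LYP-D3(BJ)/def2-SVP in the gas phase for the 3-furyl member, 3.4 kcal/mol, is higher than that for the tert-butoxy member, 1.1 kcal/mol.

Back to the barriers once again: the barrier in electronic energy above the separated molecules at B3LYP-D3(BJ)/def2-SVP in the gas phase for the 3-furyl member, 21.3 kcal/mol, is higher than that for the tert-butoxy member, 19.6 kcal/mol.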